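`N#Cc1ccc([C:1]#[N+:7][S-:9])cc1.CS[CH:3]=[CH2:6]>>CS[C@@H:3]1[C:1](c2ccc(C#N)cc2)=[N:7][S:9][CH2:6]1`

`[CH:1]#[N+:7][S-:9].CS[CH:3]=[CH2:6]>>CS[C@H:3]1[CH:1]=[N:7][S:9][CH2:6]1`

The two reactions drawn here belong to one class: read from left to right, each is a 1,3-dipolar cycloaddition of a nitrile sulfide to an alkene.

The alkene is the same in both: methyl vinyl sulfide, with a double bond C3-C6 in which C3 carries a methylthio group and one hydrogen, and C6 is a bare methylene end. The three-atom chain that adds to it is also the same: C1, N7 and S9, joined in that order and drawn with a triple bond C1-N7, a positive charge on N7 and a negative charge on S9.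

The 4-cyanophenyl member and the hydrogen member make the same two new bonds: C1-C3 forms at one end of the chain, and S9-C6 forms at the other. No bond breaks outright. C3-C6 drops to a single bond. C1-N7, a triple bond on the left of the arrow, is drawn as a double bond on the right.

The one change is the group on C1. The hydrogen member has a plain hydrogen there. The 4-cyanophenyl member has a benzene ring bonded to C1 through one ring carbon, so the changed group sits directly on an atom that gains a bond. Its cyano group stands on the opposite ring carbon and is untouched in the drawing.

Each product is a neutral five-membered ring holding three carbons, one nitrogen and one sulfur, a dihydroisothiazole. Going round, the ring runs C1, N7, S9, C6, C3 and back to C1. The methylthio group stays on C3, next to C1, which still carries the hydrogen or the 4-cyanophenyl group.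

Both levels are asked on one set of geometries, optimised at B3LYP-D3(BJ)/def2-SVP; at 1.0 kcal/mol or less a gap counts as too close to call; a barrier means, for both members, the height above the separated molecules; every barrier below is an electronic energy in the gas phase.

The barriers at B3LYP/def2-SVP are 16.7 kcal/mol for the 4-cyanophenyl member and 13.4 kcal/mol for the hydrogen member; the gap is 3.3 kcal/mol, and the lower barrier is the hydrogen member's.

At B3LYP-D3(BJ)/def2-SVP the barrier is 5.5 kcal/mol for the 4-cyanophenyl member and 5.9 kcal/mol for the hydrogen member; the gap, 0.4 kcal/mol, is too close to call.

The barriers move by -11.2 kcal/mol for the 4-cyanophenyl member and by -7.5 kcal/mol for the hydrogen member between B3LYP/def2-SVP and B3LYP-D3(BJ)/def2-SVP; the gap, the hydrogen member's barrier less the 4-cyanophenyl member's, goes from -3.3 kcal/mol to +0.4 kcal/mol: a move of 3.7 kcal/mol.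

For the 522 pairs counted in this class, which 364 reactions make up, by size, the median move is 9.3 kcal/mol for a barrier and 0.6 kcal/mol for a gap, and eight gaps of ten move by 1.8 kcal/mol or less; where the gap is called at B3LYP/def2-SVP, in 317 pairs, the order holds at B3LYP-D3(BJ)/def2-SVP in 227, turns in 8 and is too close to call in 82; this pair is among those counted.

With a further pair of the class in view, the gap at B3LYP/def2-SVP stands for the gap at B3LYP-D3(BJ)/def2-SVP, give or take 1.8 kcal/mol in eight cases of ten; a single barrier is another matter: its median move, 9.3 kcal/mol, is at least twice the gap's, 0.6 kcal/mol; how true either level is lies outside these numbers.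

With 3.7 kcal/mol, the move of this pair's gap lies beyond the 1.8 kcal/mol that eight of ten keep; the order of the two is called at B3LYP/def2-SVP and too close to call at B3LYP-D3(BJ)/def2-SVP.

How often such an estimate holds was counted on some computed cases of the class; for further cases it may hold less often.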